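In `N[C:3](N[CH:7](O)[CH:6]=O)=[O:4]>>N[C:3]1([O:4][CH:6]=O)N[CH:7]1O`, the reacting atoms carry a urea carbonyl group at C3 and O4, an aldehyde group at C6 and a hydroxyl group at C7. A carbon-carbon bond forms, a carbon-oxygen bond forms, a carbon-carbon bond breaks and a carbon-oxygen double bond becomes a single bond: this pattern the step shares with the other members of its class, steps that start from one molecule, all from two public data sets, all recomputed alike. The sorting looks at the changing bonds and at which of them share an atom, at nothing beyond in the molecule; the members hold up to 10 non-hydrogen atoms.

The reactant is a urea with one substituted nitrogen, and that nitrogen joins C3, the carbonyl carbon, to C7. C3 also bears an unsubstituted amino group and the double-bonded O4. C7 bears a hydroxyl group and one hydrogen, and its fourth bond goes to C6, the aldehyde carbon. In the step, the C7-C6 bond breaks. The new C7-C3 bond links the two carbons on either side of the substituted nitrogen. The new C6-O4 bond attaches the aldehyde carbon to the urea oxygen, and C3-O4 drops to a single bond. At the saddle point, the reacting atoms C3, O4, C6 and C7 form a ring of four atoms. The product is an aziridine, with a three-membered ring made up of C3, C7 and the nitrogen between them. C3 now bears the amino group and O4, the oxygen of a formate ester whose formyl carbon is C6, and C7 bears the hydroxyl group and its hydrogen.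

Electronic energies in the gas phase, barriers from the minimum at the reactant end of the path; both levels on geometries from B3LYP-D3(BJ)/def2-SVP. -1.4 kcal/mol: by so much this step's barrier moves from B3LYP-D3(BJ)/def2-SVP, 81.4 kcal/mol, to ωB97M-V/def2-TZVP, 80.0 kcal/mol. Of its class 119 steps are computed alike: for them that move has a median of -0.3 kcal/mol, and eight of ten lie between -3.0 kcal/mol and +3.2 kcal/mol: this step lies inside that span. A small median move, -0.3 kcal/mol: the allowance is what to mind; take the barrier at B3LYP-D3(BJ)/def2-SVP of a next step computed alike and add the median of its class; the barrier at ωB97M-V/def2-TZVP should lie within 3.5 kcal/mol of that: the sum lay that near in eight of ten or more of the steps counted. Left as it stands, this step's 81.4 kcal/mol at B3LYP-D3(BJ)/def2-SVP lies 1.4 kcal/mol from its barrier at ωB97M-V/def2-TZVP; the sum with the median, 81.1 kcal/mol, is 1.1 kcal/mol off, within the allowance. This step is itself among the 119 steps counted.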